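Start at the reactant end, with the step as drawn: `COC[C:4]#[N+:9][S-:5].C[C:7](C)=[N:2]C(F)(F)F>>COC[C:4]1=[N:9][S:5][C:7](C)(C)[N:2]1C(F)(F)F`. Take nothing on trust here, the drawing included, and read it atom by atom. In `COC[C:4]#[N+:9][S-:5]`, N9 bears the formal positive charge and S5 the formal negative one, C4-N9 is drawn as a triple bond, and C4 holds a methoxymethyl group. In `C[C:7](C)=[N:2]C(F)(F)F`, the double bond is N2-C7; C7 holds two methyl groups, and N2 holds a trifluoromethyl group.

The right-hand side of the drawing has no formal charges and holds a five-membered ring. Check that ring by its atoms: from C4 to N9, from N9 to S5, from S5 to C7, from C7 to N2, and from N2 back to C4. The methoxymethyl group stays on C4, the two methyl groups stay on C7, and the trifluoromethyl group stays on N2. Two bonds form, C4-N2 and S5-C7. C4-N9 goes from triple to double as drawn, and N2-C7 drops to a single bond.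

The step drawn here, read from left to right, is a 1,3-dipolar cycloaddition of a nitrile sulfide to an imine.

A careful reader accepts a number only from the calculation, and only with its terms stated. By bond order is meant the Wiberg bond order in the IAO basis, by charge the IAO charge. What follows is electronic energy at B3LYP-D3(BJ)/def2-SVP in the gas phase, with each barrier counted from the complex of the two partners, wherever nothing else is named.

Now look at the two forming bonds, C4-N2 and S5-C7. What lengths and bond orders does the calculation find for them on the climb? At 26% of the stretch of the path in which the bonds change, the electronic energy at B3LYP-D3(BJ)/def2-SVP in the gas phase is 10.2 kcal/mol above the complex of the two partners, with C4-N2 at 2.25 Å (bond order 0.17), S5-C7 at 2.74 Å (0.19).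

Where does the transition state lie? 37% of the stretch of the path in which the bonds change lies before the transition state.

And how high does it stand? The calculation finds a barrier that comes to 11.3 kcal/mol in electronic energy above the complex of the two partners at B3LYP-D3(BJ)/def2-SVP in the gas phase. Beside that figure stands a barrier that comes to 14.5 kcal/mol in electronic energy above the complex of the two partners at ωB97M-V/def2-TZVP//B3LYP-D3(BJ)/def2-SVP in the gas phase.

Do the bond orders call this transition state early or late? At the transition state the two forming bonds stand, on average, at 31% of their change in bond order; under 40% counts as early and over 60% as late, so it is early; the per cent of the stretch measures something else, the place on the way. Along the path the bonds change in one stage.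

Look once more at C4-N2 and S5-C7, beyond the transition state: what has become of them? At 52% of the stretch of the path in which the bonds change, the electronic energy at B3LYP-D3(BJ)/def2-SVP in the gas phase is 7.7 kcal/mol above the complex of the two partners, with C4-N2 at 1.85 Å (bond order 0.57), S5-C7 at 2.50 Å (0.48). The point at 52% of that stretch is not the path's end: its energy stands 30.6 kcal/mol above the minimum at the product end of the path. The whole step carries a reaction energy of -22.9 kcal/mol in electronic energy between the minima at the two ends of the path at B3LYP-D3(BJ)/def2-SVP in the gas phase.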